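`CO[B:2](OC)[CH2:9]/[CH:4]=[CH:5]/Cl.c1csc([CH:1]=[O:7])c1`

Two methoxy groups and a methylene carbon, C9, sit on boron B2 in the boronic ester `CO[B:2](OC)[CH2:9]/[CH:4]=[CH:5]/Cl`; C9 is bonded to C4, and C4 is double-bonded to C5, which carries a chlorine atom and one hydrogen. In the aldehyde `c1csc([CH:1]=[O:7])c1`, the carbonyl carbon C1 carries one hydrogen and a thiophene ring, joined through the ring carbon next to sulfur, and is double-bonded to O7. The product side is a single molecule, `CO[B:2](OC)[O:7][C@H:1](c1cccs1)[C@H:5](Cl)[CH:4]=[CH2:9]`. As drawn, from left to right, this step is an allylboration of an aldehyde. Across the double bond of the boronic ester, the chlorine atom and C9 stand trans as drawn. On the product side, two bonds are new: C5-C1 forms between the chlorine-bearing carbon and the former carbonyl carbon, and B2-O7 forms between boron and the carbonyl oxygen. One bond is gone: C9-B2 breaks, and B2 passes from C9 to O7. O7-C1 drops to a single bond, C4-C9 rises to a double bond and C5-C4 drops to a single bond. The product is a borate ester: B2 bears three oxygen atoms, O7 and those of the two methoxy groups, and no carbon. C9 is the methylene end of a terminal vinyl group, with C4 as its other carbon, and C4 is bonded to C5. C5 holds the chlorine atom, one hydrogen, C4 and C1; C1 holds O7, one hydrogen, the thiophene ring and C5. Both are stereocentres, each drawn with a defined configuration. The geometries come from B3LYP-D3(BJ)/def2-SVP and stay the same at both levels; by reaction energy is meant the difference between the separate, relaxed molecules of the two sides; the comparison is of electronic energies in the gas phase. This step's reaction energy reads -41.0 kcal/mol at B3LYP-D3(BJ)/def2-SVP and -40.1 kcal/mol at ωB97M-V/def2-TZVP: a shift of +0.9 kcal/mol. In this class, with 98 steps counted, the median shift is +2.0 kcal/mol and eight of ten fall between +0.6 kcal/mol and +2.9 kcal/mol; this step, one of those counted, lies inside that span. For a further step of this class, its reaction energy at B3LYP-D3(BJ)/def2-SVP plus 2.0 kcal/mol stands for the one at ωB97M-V/def2-TZVP, usually to within 1.4 kcal/mol, that span's farthest reach from its median; it is the shift's spread that the margin measures: how near either level comes to the true value is another matter. On this step: -41.0 kcal/mol plus 2.0 kcal/mol gives -39.0 kcal/mol; the value computed at ωB97M-V/def2-TZVP is -40.1 kcal/mol; the difference, 1.1 kcal/mol, is inside the margin.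

How often such an estimate holds was counted on some computed cases of the class; for further cases it may hold less often.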